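Can you take me through what happens when this diazo compound meets this alkyne?

Gladly. We begin with the drawing, and we take our time over it: `COC(=O)[C:5](C(C)=O)=[N+:9]=[N-:4].c1coc(C[C:7]#[CH:6])n1>>COC(=O)[C@:5]1(C(C)=O)[N:9]=[N:4][CH:6]=[C:7]1Cc1ncco1`. Take the left partner, `COC(=O)[C:5](=[N+:9]=[N-:4])C(C)=O`. C5 carries two groups, the methyl ester group and the acetyl group, and as drawn it is double-bonded to N9. N9 bears a formal positive charge, and N4, at the end of the chain, bears a formal negative one. Now the right partner, `[CH:6]#[C:7]Cc1ncco1`. Its triple bond joins C7 to C6. C6 stands at the end of the chain and bears a hydrogen. C7 carries a methylene group, and that group links it to the oxazole ring.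

On the product side, `COC(=O)[C@:5]1(C(C)=O)[N:9]=[N:4][CH:6]=[C:7]1Cc1ncco1`, you can trace a new ring through C5, N9, N4, C6 and C7. Two bonds form: C5-C7 and N4-C6. C5-N9 drops to a single bond, and C7-C6 goes from triple to double. C5 keeps its ester and acetyl groups, the methylene group stays on C7, the hydrogen stays on C6, and the oxazole ring is untouched.

As drawn, from left to right, this step is a 1,3-dipolar cycloaddition of a diazo compound to an alkyne.

The drawing leaves us some plain things to ask, and we take them in turn as we walk from the two partners to the ring. Two conventions come along on that walk. The setting, unless another is named: electronic energy, B3LYP-D3(BJ)/def2-SVP, the gas phase, with a barrier measured from the complex of the two partners. Bond orders are Wiberg bond orders in the IAO basis.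

Where does the transition state lie? The transition state lies at 36% of the stretch of the path in which the bonds change. How far have the two forming bonds come there? Early or late is judged here by the bond orders: on average the two forming bonds have come 30% of their way at the transition state (early under 40%, late over 60%), which makes it early; the place on the way, in per cent of the stretch, is a second measure. Now look at the two pairs of atoms that are closing the ring, C5 with C7 and N4 with C6. 36% of the way along the stretch of the path in which the bonds change, the electronic energy at B3LYP-D3(BJ)/def2-SVP in the gas phase lies 24.0 kcal/mol above the complex of the two partners; C5-C7 measures 2.30 Å (bond order 0.27), N4-C6 measures 2.09 Å (0.37).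

How high does that saddle point stand? The calculation has a barrier that comes to 24.0 kcal/mol in electronic energy above the complex of the two partners at B3LYP-D3(BJ)/def2-SVP in the gas phase. Beside it stands a barrier that comes to 27.5 kcal/mol in electronic energy above the complex of the two partners at ωB97M-V/def2-TZVP//B3LYP-D3(BJ)/def2-SVP in the gas phase. The path has a single stage.

Stay with C5-C7 and N4-C6 as we go on. 96% of the way along the stretch of the path in which the bonds change, the electronic energy at B3LYP-D3(BJ)/def2-SVP in the gas phase lies 23.3 kcal/mol below the complex of the two partners; C5-C7 measures 1.63 Å (bond order 0.91), N4-C6 measures 1.50 Å (1.05). The point at 96% of that stretch is not the path's end: its energy stands 11.5 kcal/mol above the minimum at the product end of the path. The calculation finds a -34.8 kcal/mol reaction energy in electronic energy between the minima at the two ends of the path at B3LYP-D3(BJ)/def2-SVP in the gas phase.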